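The question: for the step `Fc1ccccc1[C:8]#[N+:7][O-:9].CS[CH:2]=[CH2:1]>>CS[C@H:2]1[O:9][N:7]=[C:8](c2ccccc2F)[CH2:1]1`, which bonds change, which ring closes, and how high is the barrier?

Two bonds have to be made, C8-C1 and O9-C2, and none has to be broken outright. In exchange, C8-N7 drops to a double bond and C1-C2 drops to a single bond. As drawn, the left-hand partner is a nitrile oxide: C8-N7 is a triple bond, N7 bears a formal positive charge and O9 a formal negative charge. O9-N7 is drawn as a single bond on both sides. The chain of three atoms C8, N7 and O9 offers C8 at one end and O9 at the other. The second partner offers two atoms: C1, a methylene end, and C2, which bears a hydrogen and the methylsulfanyl group. The fluorophenyl group stands on C8, with its fluorine on the ring carbon next to the one joined to C8.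

The labels fix the pairing: C8 bonds to the methylene end C1, and O9 bonds to C2, the carbon that holds sulfur. C8 has two neighbours on the left of the arrow and three on the right. In the product, C2 carries oxygen and sulfur, and C1 is a ring methylene between C8 and C2. Counting round the product gives a ring of five atoms: O9, N7, C8, C1, C2. This ring holds one double bond, C8-N7, and the formal charges of the left-hand partner are gone. C2 is now a stereocentre, drawn with one configuration.

C8-C1 and O9-C2 form in the same step. At its saddle point the reacting atoms form a ring of five atoms. How high is that saddle point?

Energies are electronic, at B3LYP-D3(BJ)/def2-SVP; the barrier is counted from the complex of the two partners; each number in a solvent rests on single points at the gas-phase geometries and is set against the gas phase; 0.5 kcal/mol or less counts as about the same.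

The calculation finds a barrier of 15.2 kcal/mol in the gas phase.

In the conductor-like model acetonitrile lowers the barrier by 0.6 kcal/mol and toluene lowers it by 0.2 kcal/mol: the second counts as about the same as in the gas phase.

In SMD acetonitrile lowers the barrier by 1.1 kcal/mol and toluene lowers it by 0.4 kcal/mol: the second counts as about the same as in the gas phase.

For each solvent the two continuum models, the conductor-like one and SMD, give barriers within 0.5 kcal/mol of each other.

The charges are IAO charges.

The labelled atoms are C8, N7 and O9 of the left-hand partner and C1 and C2 of the other; at them C8-C1 and O9-C2 form, C8-N7 drops to a double bond and C1-C2 drops to a single bond.

At the transition state the labelled atoms bear 0.14 e less charge, signs aside, than at the reactant end of the path.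

Take 100 steps computed alike whose labelled atoms bear over 0.10 e less charge, signs aside, at the transition state: acetonitrile in the conductor-like model lowers the barrier in 31 of them, leaves it about the same in 36 and raises it in 33; this step is among the 31 with the lower barrier; in SMD acetonitrile lowers this step's barrier.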